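How high is the barrier when the ring in this molecule moves? Here is the drawing: `c1c(cccc1)[CH2:6][N:8]1[CH2:5][CH2:7][CH:2]([CH2:1]Cc2c3ccc(Br)cc3on2)[CH2:3][CH2:4]1`

No bond forms or breaks in this motion, and start and end are drawn alike. The moving part is the saturated ring C7-C5-N8-C4-C3-C2, closed by the bond from C2 to C7. N8 and C2 face each other across that ring. N8 carries a benzyl group through C6, with the phenyl ring hanging on C6. C2 carries a chain that leaves through C1 and ends in a fused bicycle, a benzene ring bearing bromine joined to a ring that holds nitrogen and oxygen side by side. The motion is a piperidine ring leaving its chair. C6 on N8 is equatorial and C1 on C2 is axial in the starting chair. The source of both energies and geometries is the neural network potential OrbMol v2.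

The forecaster took this for a plain saturated ring inversion with modest corrections, as neither the bicycle nor the phenyl ring touched the ring directly. The starting chair looked like the poorer one, with C1 on C2 pressing against axial hydrogens on the C4 and C5 side. Leaving the chair would let C1 swing to a roomier position, the forecaster reasoned, releasing part of that penalty on the way up and lowering both the barrier and the end energy relative to the start. N8 could flatten and invert cheaply, which would keep the benzyl group out of trouble at little cost. Some lost contact between the folded chain and the ring might offset the relief a little. The forecast therefore landed on a barrier a little below that of the parent ring and an end form well above the start, though short of the parent's gap.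

The potential was built to copy ωB97M-V in def2-TZVPD. The path starts from this chair, which need not be the lower one. From the chair the ring goes over to a boat-like form. At the transition state the total pucker of the ring comes to 0.59 Å; it is 0.57 Å in the chair and 0.69 Å in the boat-like form. In the chair the angle sum at N8 is about 340°, at the saddle point 355°, in the boat-like form about 350°. The zero is the starting form, in gas-phase electronic energy. The step out of the chair carries a barrier of 10.2 kcal/mol. One initial conformer stands behind the barrier. The verdict on the forecast comes in two parts. The forecast of 9.5 kcal/mol for the barrier was 0.7 kcal/mol too low. Now for the end of the path. The second minimum sits 7.1 kcal/mol above the first. For end minus start the guess stood at 4.0 kcal/mol, 3.1 kcal/mol too low. That leaves 3.1 kcal/mol for the reverse step. This is the first leg of a ring inversion; the way on to the other chair was not computed.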